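`O=[CH:3][CH:7](C[C:8](O)=[O:2])[OH:5]`

C8-C3 and O2-H5 are the bonds to be made, and C3-C7 and O5-H5 the bonds to be broken, in the reaction `O=[CH:3][CH:7](C[C:8](O)=[O:2])[OH:5]>>O=[CH:3][C:8](O)(C[CH:7]=[O:5])[OH:2]`. A class here gathers steps in which the same bonds change; in this step a carbon-carbon bond forms, a hydrogen-oxygen bond forms, a carbon-carbon bond breaks, a hydrogen-oxygen bond breaks, a carbon-oxygen single bond becomes a double bond and a carbon-oxygen double bond becomes a single bond; its fellow members are steps that start from one molecule, from two public data sets, recomputed here. Membership goes by the changing bonds and by which of them share an atom, not by what else the molecule bears; the largest member has 10 non-hydrogen atoms. The reactant is an open chain of four carbons. C3 is an aldehyde carbon, bonded to its carbonyl oxygen, one hydrogen and C7. C7 is a secondary alcohol carbon: it bears the hydroxyl group O5-H5, one hydrogen, C3 and a methylene group. That methylene group joins C7 to C8, the carbon of a carboxylic acid, which carries a hydroxyl group and the carbonyl oxygen O2. The formyl unit built on C3 passes from C7 to C8, and H5 passes from O5 to O2. C7-O5 rises to a double bond and C8-O2 drops to a single bond. At the saddle point the reacting atoms C3, C7, O5, H5, O2 and C8 form a ring of six atoms. The product is an open chain with an aldehyde group at each end: C7 is a new aldehyde carbon bearing O5 and one hydrogen, and C8 now bears C3, the methylene group and two hydroxyl groups, one of them O2-H5. On geometries from B3LYP-D3(BJ)/def2-SVP throughout: electronic energies in the gas phase, with barriers from the minimum at the reactant end of the path. This step's barrier reads 69.2 kcal/mol at B3LYP-D3(BJ)/def2-SVP and 74.5 kcal/mol at ωB97M-V/def2-TZVP, a move by +5.3 kcal/mol. Eight of ten of the 178 steps of its class computed alike show a move between +1.9 kcal/mol and +7.0 kcal/mol, with a median of +4.3 kcal/mol: this step lies inside that span. What carries over to a next step computed alike is the barrier at B3LYP-D3(BJ)/def2-SVP plus the class's median, with an allowance of 2.7 kcal/mol, as an estimate of the barrier at ωB97M-V/def2-TZVP: of the steps counted, eight of ten or more bear that out. This step's own barriers, 69.2 kcal/mol at B3LYP-D3(BJ)/def2-SVP and 74.5 kcal/mol at ωB97M-V/def2-TZVP, differ by 5.3 kcal/mol; once the median is added the distance is 1.0 kcal/mol (the sum: 73.5 kcal/mol): within the allowance. This step is one of the 178 steps counted.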